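`C/[CH:8]=[N+:2](/C)[O-:7].C[C:6]#[CH:3]`

Two bonds have to be made here: C8-C6 forms and O7-C3 forms. That joins the two reactants, `C/[CH:8]=[N+:2](/C)[O-:7]` and `C[C:6]#[CH:3]`, into one product, `C[C@H:8]1[N:2](C)[O:7][CH:3]=[C:6]1C`. In the drawn structures C8 is a carbon that carries a methyl group and is doubly bonded to N2. N2 holds a formal positive charge and its own methyl group, and O7 holds the formal negative charge. On the other reactant, C6 is the alkyne carbon with the methyl group and C3 is the alkyne end that carries a hydrogen. As the ring closes, C8-N2 drops to a single bond, and C6-C3, drawn triple at the start, stands as a double bond in the product. At the saddle point the reacting atoms C8, N2, O7, C3 and C6 form a ring of five atoms.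

The saddle point and the minima on both sides were optimised at B3LYP-D3(BJ)/def2-SVP in the gas phase, and every other level was applied to those same structures. A word on conventions comes next: unless something else is named, an energy here is an electronic energy at B3LYP-D3(BJ)/def2-SVP in the gas phase, and a barrier is counted from the separated molecules.

How high is the barrier, and how much does the number move when the level is changed? Which way does each change go?

The shifts come ahead of the barriers. The calculation gives that going from B3LYP-D3(BJ)/def2-SVP to B3LYP/def2-SVP//B3LYP-D3(BJ)/def2-SVP, in electronic energy in the gas phase, raises the barrier, counted from the separated molecules, by 6.9 kcal/mol. Next in line, going from B3LYP-D3(BJ)/def2-SVP to M06-2X/def2-SVP//B3LYP-D3(BJ)/def2-SVP, in electronic energy in the gas phase, raises the barrier, counted from the separated molecules, by 2.2 kcal/mol. With the other basis set under that name, going from B3LYP-D3(BJ)/def2-SVP to M06-2X/def2-TZVP//B3LYP-D3(BJ)/def2-SVP, in electronic energy in the gas phase, raises the barrier, counted from the separated molecules, by 6.3 kcal/mol. For the remaining level, going from B3LYP-D3(BJ)/def2-SVP to ωB97X-D/def2-SVP//B3LYP-D3(BJ)/def2-SVP, in electronic energy in the gas phase, raises the barrier, counted from the separated molecules, by 2.6 kcal/mol.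

Now the barriers themselves, as the calculation gives them: keeping the structures of the saddle point and of the minima on both sides as B3LYP-D3(BJ)/def2-SVP gave them, the barrier in electronic energy above the separated molecules in the gas phase is 12.6 kcal/mol at B3LYP-D3(BJ)/def2-SVP, 19.4 kcal/mol at B3LYP/def2-SVP, 14.7 kcal/mol at M06-2X/def2-SVP, 18.8 kcal/mol at M06-2X/def2-TZVP and 15.2 kcal/mol at ωB97X-D/def2-SVP.

What does the ring closure give back in energy? At the geometry's own level the calculation gives a reaction energy in electronic energy between the separate, relaxed molecules of the two sides at B3LYP-D3(BJ)/def2-SVP in the gas phase that comes to -45.9 kcal/mol. The next level gives a reaction energy in electronic energy between the separate, relaxed molecules of the two sides at B3LYP/def2-SVP//B3LYP-D3(BJ)/def2-SVP in the gas phase that comes to -39.9 kcal/mol. Then the calculation gives a reaction energy in electronic energy between the separate, relaxed molecules of the two sides at M06-2X/def2-SVP//B3LYP-D3(BJ)/def2-SVP in the gas phase that comes to -49.6 kcal/mol. After it stands a reaction energy in electronic energy between the separate, relaxed molecules of the two sides at M06-2X/def2-TZVP//B3LYP-D3(BJ)/def2-SVP in the gas phase that comes to -43.3 kcal/mol. The remaining level gives a reaction energy in electronic energy between the separate, relaxed molecules of the two sides at ωB97X-D/def2-SVP//B3LYP-D3(BJ)/def2-SVP in the gas phase that comes to -50.8 kcal/mol.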